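Which bonds have to be made and broken to get from the left side to the right side of `O=[C:2]=[CH:6]F.CO[C:5](OC)=[CH2:9]>>CO[C:5]1(OC)[C@@H:6](F)[C:2](=O)[CH2:9]1`?

As drawn, from left to right, this step is a [2+2] cycloaddition of a ketene with an alkene to a cyclobutanone.

Two bonds have to be made: C6-C5 and C2-C9. Neither of the two carbon-carbon double bonds on the left has to break completely: C6-C2, drawn double in the ketene, drops to a single bond, and C9-C5, drawn double in the alkene, drops to a single bond. Now look at what the left side holds. It is two separate molecules. In the ketene, C2 is the central carbon, and it starts with two double bonds, one of them to oxygen. C6 is the outer carbon of the ketene and carries a fluorine and a hydrogen. In the alkene, C5 carries two methoxy groups and C9 is a methylene end. The new bond C6-C5 joins the carbon bearing the fluorine to the carbon bearing the methoxy groups, and the new bond C2-C9 joins the central ketene carbon to the methylene end. The right side is a single molecule with a ring of four carbon atoms. C6 has no stereo mark on the left and has one on the right, where it is the only stereocentre drawn.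

A reaction energy here is the product side's energy less the reactant side's, taken between the separate, relaxed molecules of the two sides; geometries, harmonic frequencies and energies are all computed at B3LYP-D3(BJ)/def2-SVP in the gas phase; in this class two molecules become one; 298.15 K, every species an ideal gas at 1 atm. A correction of +17.0 kcal/mol leads from this step's reaction energy of -38.0 kcal/mol in electronic energy to -21.0 kcal/mol in free energy. By itself the entropy term is +14.6 kcal/mol: of two molecules' translation and rotation only one molecule's is left in the product; the remaining +2.4 kcal/mol of the correction comes from zero-point energy and thermal enthalpy. Over all 22,021 computed steps in which two molecules become one, whatever their class, none larger than 28 non-hydrogen atoms, the correction has a median of +18.1 kcal/mol, and four in five lie between +16.1 kcal/mol and +19.7 kcal/mol; for a similar step of a class not counted here: add 18.1 kcal/mol to its electronic reaction energy; margin 2.0 kcal/mol. That margin comes from the classes counted, most of them cycloadditions, and does not hold for every class: many steps that join two molecules add only about 15 kcal/mol. Counting this class alone, 85 steps give a median correction of +17.1 kcal/mol, four in five between +16.0 kcal/mol and +18.3 kcal/mol; this step lies inside that range. With the class known, add 17.1 kcal/mol to a further step's electronic reaction energy to get the one in free energy, with a margin of 1.2 kcal/mol (how far that range reaches from its median); the margins told here describe the correction's spread, not the reaction energy's accuracy. Here the rule by the count of molecules yields -19.9 kcal/mol and the calculation -21.0 kcal/mol: a gap of 1.1 kcal/mol, inside that rule's margin of 2.0 kcal/mol. The class's rule on this step: -38.0 kcal/mol plus 17.1 kcal/mol gives -20.9 kcal/mol, 0.1 kcal/mol from the computed -21.0 kcal/mol, inside the class's margin of 1.2 kcal/mol; the nearer estimate is the class's.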